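`[H]/N=[C:8](/[OH:7])[C:6](C)(C)[C:4](N)=O`

I look at the drawing. The reactant is `[H]/N=[C:8](/O)[C:6](C)(C)[C:4](N)=[O:1]`. C6 is the centre of it. C6 bears two methyl groups and two neighbouring carbons, C8 and C4. C8 bears a hydroxyl group and a double bond to nitrogen. C4 bears an amino group and a double bond to O1. In the labels of the other channel the hydroxyl oxygen on C8 is O7: `[H]/N=[C:8](/[OH:7])[C:6](C)(C)[C:4](N)=O`. So C6 has no hydrogen, and each of its two neighbours holds an oxygen. I commit to that reading.

Now the fork. Channel 2, as drawn, is `[H]/N=[C:8](/O)[C:6](C)(C)[C:4](N)=[O:1]>>[H]/N=[C:8](/O)[O:1][C:4](N)=[C:6](C)C`. I read the changes off it. C8-O1 forms. C6-C8 breaks. C6-C4 rises to a double bond. C4-O1 drops to a single bond. The product side is one molecule, with O1 bridging C8 and C4. Channel 1, as drawn, is `[H]/N=[C:8](/[OH:7])[C:6](C)(C)[C:4](N)=O>>C[C:6](C)=[C:8]=N.N[C:4](=O)[OH:7]`. I read that one as well. C4-O7 forms. C6-C4 breaks. C8-O7 breaks. C6-C8 rises to a double bond. The product side is two molecules. One holds C6 and C8 in a double bond, and the other holds C4 with its amino group, its carbonyl oxygen and O7. Each channel breaks a bond at C6. Each puts an oxygen on a carbon that it is not bonded to in the reactant. At the saddle point of each channel the reacting atoms form a ring of four atoms.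

What would one expect from these structures alone? The forecaster reasoned that both channels must break a carbon-carbon bond at C6 and that the difference would lie in the attacking oxygen and in what is left behind. It thought that O7 would be a good nucleophile for channel 1, probably mistakenly, as conjugation with the double bond to nitrogen makes this hydroxyl oxygen a poor one. The forecaster expected C4 to be a well-matched electrophile for it. It reasoned that both fragments of channel 1 would gain strong delocalisation. The forecaster mistakenly thought that O1 would be a weaker nucleophile in channel 2, though this amide oxygen is more nucleophilic than O7. It argued that C8 would be poorly disposed to accept another oxygen. The forecaster expected that channel 1 would have the lower barrier and that the gap would be one it could put a figure on.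

One thing to fix before any energy: barriers are counted from the reactant as the data set optimised it on its own; unless something else is named they are given in electronic energy, in the gas phase, at B3LYP-D3/TZVP. The energies are the RGD1 data set's own, at B3LYP-D3/TZVP; the set assigned each saddle point to its reaction with a trained classifier and reports no path followed from any of them at a DFT level; bond orders and charges are ours, at B3LYP-D3(BJ)/def2-SVP on the data set's geometries. On the two barriers: the blind forecast that channel 1 would have the lower barrier does not hold: the barrier in electronic energy at B3LYP-D3/TZVP in the gas phase (above the reactant as the data set optimised it on its own) on channel 1, 78.7 kcal/mol, is higher than that on channel 2, 69.1 kcal/mol. The blind forecast of 10.0 kcal/mol for the gap by which channel 1 would lie below the other, both barriers taken in electronic energy at B3LYP-D3/TZVP in the gas phase (above the reactant as the data set optimised it on its own), came out 19.6 kcal/mol too large.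

I turn to the saddle points. Bond orders are Wiberg bond orders in the IAO basis, at B3LYP-D3(BJ)/def2-SVP on the data set's geometries. Channel 2 comes first. In the calculation its saddle point shows lengths of 1.61 Å for C8-O1 and 2.05 Å for C6-C8 at the transition state of channel 2. On how far each has come: C8-O1 stands at 61% of its change in bond order, and C6-C8 stands at 60% of its change in bond order. I want one word for its position. The transition state of channel 2 is late.

Channel 1 is next. The optimised saddle point has lengths of 1.60 Å for C4-O7 and 1.75 Å for C6-C4 and 2.07 Å for C8-O7 at the transition state of channel 1. Three bonds to place now: C4-O7 stands at 60% of its change in bond order, C6-C4 stands at 31% of its change in bond order, and C8-O7 stands at 76% of its change in bond order. I set the breaking C6-C4 beside the other two: at the transition state of channel 1, C4-O7 is further along than C6-C4, and C8-O7 is further along than C6-C4 at the transition state of channel 1. Again one word for the position. The transition state of channel 1 is central.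

Back to the barriers. Channel 2 has the lower barrier of the two channels told here. I write the gap down: the barrier in electronic energy at B3LYP-D3/TZVP in the gas phase (above the reactant as the data set optimised it on its own) of channel 2 lies 9.6 kcal/mol below that of channel 1.

What do the two product sides come to? The reaction energy in electronic energy at B3LYP-D3/TZVP in the gas phase (between the molecules of the two sides, each as the data set optimised it on its own) on channel 1, 30.7 kcal/mol, is higher than that on channel 2, 28.3 kcal/mol.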